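Let us put the first structure on the board and simply look at it: `CC1=C(N)C(C)(C)O1`, or with the labels we need, `C[C:9]1(C)[O:8][C:2]([CH3:5])=[C:3]1N`. It is a four-membered ring made of one oxygen and three carbons. Reading round the ring we meet O8, then C2, then C3, then C9, and C9 is bonded to O8 in turn. C2 and C3 share the double bond of the ring. C2 carries a methyl group, and the carbon of that methyl group is C5. C3 carries the amino group. C9 has four single bonds: one to O8, one to C3, and one to each of two methyl groups of its own. As drawn, no atom bears a formal charge.

Our convention, and no finding, settles which of several like atoms carries a label into the next step; apart from that an atom keeps its label through the whole chain. From the first structure to the last, by the labels: C5-C9 is there at the end and was not at the start; C9-O8 and C5-C2 were there at the start and are not at the end.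

Which of these changes belongs to which step? What molecule stands between the two steps? How high is each saddle point, and how much of each changing bond is there in it?

We take the first step by itself. In step 1 C9-O8 breaks. On the board that gives `CC(=O)C(N)=C(C)C`, with labels `C[C:9](C)=[C:3](N)[C:2](=[O:8])[CH3:5]`. We read the product off the drawing. With that ring bond gone there is no ring left, and the molecule is acyclic. O8 is bonded to C2 alone and is drawn as a carbonyl oxygen. C2-O8 rises to a double bond, C3-C2 drops to a single bond, and C3-C9 rises to a double bond. C5 sits on C2 as in the reactant, which makes this side a methyl ketone. The amino group is on C3, next to the carbonyl carbon, and C9 with its two methyl groups is one carbon of the new alkene. There is one molecule on each side of the step, and no atom is added or taken away. At the saddle point the reacting atoms form a ring of four atoms.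

Here we need energies.

All energies here are electronic energies, without zero-point or thermal corrections, at B3LYP-D3/TZVP in the gas phase; a barrier counts from the molecule before its step, optimised on its own. The RGD1 data set reports no path followed from any of these saddle points at a DFT level: it tied each to its reaction by a trained classifier; the energies, at B3LYP-D3/TZVP, are the set's; the bond orders and charges, at B3LYP-D3(BJ)/def2-SVP on its geometries, are ours. The data set lists step 1 in the opposite direction: there the side told here as the reactant is listed as the product, and the barrier told here is counted from the data set's own energies of the saddle point and of that side.

For this ring opening the calculation finds a barrier of 22.4 kcal/mol for step 1. The product side comes with a reaction energy of -26.7 kcal/mol for step 1. How much of each of the four bonds is there in the picture between the two sides? Charges are IAO charges and bond orders are Wiberg bond orders in the IAO basis, at B3LYP-D3(BJ)/def2-SVP on the data set's geometries. In that picture we find C9-O8 at 2.06 Å at the saddle point of step 1, with a C9-O8 bond order of 0.45. For the three bonds that change their drawn order we have a C2-O8 bond order of 1.32, a C3-C2 bond order of 1.46 and a C3-C9 bond order of 1.14.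

Now the second step, whose reactant is the ketone on the board. In it C5 sits on C2, and C9 is on the other side of C3. In step 2 C5-C9 forms and C5-C2 breaks. The methyl group is on the carbonyl carbon in the reactant and on the alkene carbon in the product, which we draw as `CC(C)(C)C(N)=C=O`, with labels `C[C:9](C)([C:3](N)=[C:2]=[O:8])[CH3:5]`. Again we read the drawing. C9 has three methyl groups and one bond to C3, and is the central carbon of a tert-butyl group. C2 has two neighbours only, C3 and O8, and is drawn with a double bond to each. C3-C2 rises to a double bond, and C3-C9 drops to a single bond. The product is a ketene, and C3 holds both the amino group and the tert-butyl group. At the saddle point the reacting atoms C5, C2, C3 and C9 form a ring of four atoms.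

How is the methyl carbon held between its two partners there? The optimised structure has 2.21 Å for C5-C9 and 2.04 Å for C5-C2 at the saddle point of step 2. To these lengths belong a C5-C9 bond order of 0.40 and a C5-C2 bond order of 0.44. In the backbone we find a C3-C2 bond order of 1.39 and a C3-C9 bond order of 1.18. And how high is it? For this methyl shift the computed result is a barrier of 80.1 kcal/mol for step 2. The step comes with a reaction energy of 14.0 kcal/mol for step 2. Seen from the ketene there is a reverse barrier of 66.1 kcal/mol for step 2.

With all three structures on the board, what does the profile of the whole chain look like?

Each step is an entry of its own in the data set; we have joined them: one entry's product is the next entry's reactant, and its energies in the two entries agree within 0.05 kcal/mol. Whether a molecule would take this road, the numbers do not say.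

For the ketone in the middle we have the product of step 1 lying 26.7 kcal/mol below the starting molecule. Standing at that molecule we look both ways: from the product of step 1 it is 49.1 kcal/mol back over step 1's saddle point and 80.1 kcal/mol on over step 2's: the way back is the lower one. On the two barriers side by side: step 2 has the largest barrier, 80.1 kcal/mol, which is also the largest rise to any later saddle point: judged by electronic energy, it is the slowest step of this chain. We place that barrier beside the ketone's own height: step 2's barrier, 80.1 kcal/mol, is counted from the product of step 1, which lies 26.7 kcal/mol below the starting molecule: so the saddle point of step 2 lies 53.4 kcal/mol above the starting molecule. Among all the points we have drawn, the saddle point of step 2, 53.4 kcal/mol above the starting molecule, is the highest point of this chain. And for the ketene: the end of this chain lies 12.7 kcal/mol below the starting molecule.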